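Groups first, as drawn in `C/[CH:3]=[CH:6]/[CH:7]=[CH:5]/Cl.CC(C)[CH:1]=[O:9]>>CC(C)[C@H:1]1[C@H:5](Cl)[CH:7]=[CH:6][C@H:3](C)[O:9]1`: a methyl group on C3, a chlorine on C5, an isopropyl group on C1. The step drawn here, read from left to right, is a hetero-Diels-Alder reaction of a diene with a heterodienophile. The diene is `C/[CH:3]=[CH:6]/[CH:7]=[CH:5]/Cl`, a chain of four carbons running C3, C6, C7, C5, with double bonds drawn at C6-C3 and C5-C7, both trans. Its two ends, C3 and C5, each carry one hydrogen beside their substituent, and the inner carbons C6 and C7 carry one hydrogen each. The heterodienophile is `CC(C)[CH:1]=[O:9]`, isobutyraldehyde: C1 bears a hydrogen and the isopropyl group and is double-bonded to the oxygen O9. The product side is one molecule, `CC(C)[C@@H:1]1[O:9][C@@H:3](C)[CH:6]=[CH:7][C@H:5]1Cl`, a six-membered ring running O9, C1, C5, C7, C6, C3 and back to O9. Two bonds form: C5-C1 and C3-O9 are both new. C1-O9, C5-C7 and C6-C3 each drop to a single bond. C7-C6 rises to a double bond, the one double bond of the ring. C1, C5 and C3 are drawn as stereocentres in the product. All energies are electronic energies in the gas phase; reaction energies are differences between the separate, relaxed molecules of the two sides; both levels are run on one set of geometries, from B3LYP-D3(BJ)/def2-SVP. This step's reaction energy is -26.3 kcal/mol at B3LYP-D3(BJ)/def2-SVP and -19.1 kcal/mol at B3LYP-D3(BJ)/def2-TZVP, a shift of +7.2 kcal/mol. In this class, with 648 steps counted, the shift has a median of +6.6 kcal/mol, eight of ten from +4.2 kcal/mol to +7.8 kcal/mol; this step, one of those counted, lies inside that span. For a further step of this class, add 6.6 kcal/mol to the value at B3LYP-D3(BJ)/def2-SVP, and the result estimates that step's reaction energy at B3LYP-D3(BJ)/def2-TZVP, with a margin of 2.4 kcal/mol (how far that span reaches from its median); the margin is on the shift between the two levels alone, not on how accurate either level is. Applied to this step, the rule turns -26.3 kcal/mol into -19.7 kcal/mol (plus 6.6 kcal/mol), where B3LYP-D3(BJ)/def2-TZVP gives -19.1 kcal/mol, 0.6 kcal/mol away, inside the margin. B3LYP-D3(BJ)/def2-TZVP puts this step's reaction energy too high: on the same geometries ωB97M-V/def2-TZVP gives -27.8 kcal/mol.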